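I start with the drawing: `O=[CH:5][O:4][CH2:6][CH:3]=O>>[O:4]=[CH2:6].O=[CH:5][CH:3]=O`. C5 is a formyl carbon, and it is bonded to O4. O4 is bonded to the methylene carbon C6. C6 carries C3, the carbon of an aldehyde group. So each end of the chain has a carbon-oxygen double bond, and the ether-like O4 and the methylene C6 stand between them.

Now I compare the two sides. C5 sits on O4 on the left and on C3 on the right, so C5-C3 forms and C5-O4 breaks. C6-C3 breaks as well. C6 and O4 leave as one small molecule, and C6-O4 rises to a double bond. C5 and C3 leave joined to each other, each still with its own oxygen. That makes two bonds that break and one that forms.

The saddle point of this step has the reacting atoms in a ring of four atoms. I note where it comes from: the saddle point and the minima on both sides were optimised at B3LYP-D3(BJ)/def2-SVP in gas phase, and every other level is a single point on those structures.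

What is open? How high is this saddle point? What does each level say about it? What separates the two ends of the path?

I fix my convention: energies are given in electronic energy at B3LYP-D3(BJ)/def2-SVP in the gas phase, unless something else is named, and a barrier is counted from the minimum at the reactant end of the path.

I begin with the level of the optimisation, where the calculation gives a barrier in electronic energy above the minimum at the reactant end of the path at B3LYP-D3(BJ)/def2-SVP in the gas phase that comes to 88.0 kcal/mol. The next level on my list yields a barrier in electronic energy above the minimum at the reactant end of the path at M06-2X/def2-TZVP//B3LYP-D3(BJ)/def2-SVP in the gas phase that comes to 90.6 kcal/mol. The remaining level yields a barrier in electronic energy above the minimum at the reactant end of the path at ωB97M-V/def2-TZVP//B3LYP-D3(BJ)/def2-SVP in the gas phase that comes to 89.5 kcal/mol.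

Now the two ends of the path, in the same order. The optimisation level has a 32.6 kcal/mol reaction energy in electronic energy between the minima at the two ends of the path at B3LYP-D3(BJ)/def2-SVP in the gas phase. Next stands a 35.3 kcal/mol reaction energy in electronic energy between the minima at the two ends of the path at M06-2X/def2-TZVP//B3LYP-D3(BJ)/def2-SVP in the gas phase. Then comes a 33.8 kcal/mol reaction energy in electronic energy between the minima at the two ends of the path at ωB97M-V/def2-TZVP//B3LYP-D3(BJ)/def2-SVP in the gas phase.

Back to the saddle point, and I set each single point beside the level of the optimisation. Going from B3LYP-D3(BJ)/def2-SVP to M06-2X/def2-TZVP//B3LYP-D3(BJ)/def2-SVP, in electronic energy in the gas phase, raises the barrier, counted from the minimum at the reactant end of the path, by 2.6 kcal/mol. Going from B3LYP-D3(BJ)/def2-SVP to ωB97M-V/def2-TZVP//B3LYP-D3(BJ)/def2-SVP, in electronic energy in the gas phase, raises the barrier, counted from the minimum at the reactant end of the path, by 1.4 kcal/mol.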